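`C[C:6](C)(C)[CH2:5][NH:4][O:3][CH:9]=O`

Which groups sit on the reacting atoms? C6 is a quaternary carbon that carries three methyl groups and is bonded to the methylene carbon C5. C5 is bonded to N4, and N4 carries one hydrogen and is bonded to O3. O3 in turn carries C9, the carbon of a formyl group, with its carbonyl oxygen and one hydrogen. The reaction as drawn is `C[C:6](C)(C)[CH2:5][NH:4][O:3][CH:9]=O>>C[C:6](C)(C)[CH:9]=O.[O-:3][NH+:4]=[CH2:5]`.

What has to change? C6-C9 forms, and both C6-C5 and C9-O3 break, so C6 leaves the methylene carbon and ends up on the formyl carbon. C5-N4 rises to a double bond. One fragment is an aldehyde that holds the carbonyl group of C9 and the three methyl groups on C6. The other fragment holds C5, N4 and O3, with a formal positive charge on N4 and a formal negative charge on O3. At the transition state the reacting atoms C6, C5, N4, O3 and C9 form a ring of five atoms.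

What should such a shift cost, and how should it run? The forecaster reasoned that a quaternary carbon moving with its bonding pair would be a poor migrator. It thought that the formyl carbon would have to become briefly tetrahedral. The forecaster reasoned that these costs would fix the height of the barrier. The forecaster expected C6-C5 to stretch first since the nitrogen lone pair could assist that cleavage. It reasoned that C9-O3 would break only after C6 was largely bonded to C9. The forecaster concluded that the transition state would be late. The forecaster pictured the addition of C6 to C9 and the loss of O3 as events in succession across the one saddle. The forecaster inferred that the path would run in two stages.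

How does the path look from the reactant end? Energies are given in electronic energy at B3LYP-D3(BJ)/def2-SVP in the gas phase, unless something else is named, and a barrier is counted from the minimum at the reactant end of the path. By bond order is meant the Wiberg bond order in the IAO basis, by charge the IAO charge. Three atom pairs are worth watching: C6 and C9, C6 and C5, C9 and O3. At 24% of the stretch of the path in which the bonds change the electronic energy at B3LYP-D3(BJ)/def2-SVP in the gas phase is 79.9 kcal/mol above the minimum at the reactant end of the path, with C6-C9 at 2.61 Å (bond order 0.09), C6-C5 at 2.39 Å (0.61), C9-O3 at 1.38 Å (1.01).

Where is the saddle point? The transition state lies at 42% of the stretch of the path in which the bonds change. The same three atom pairs come up once more there. At 42% of the stretch of the path in which the bonds change the electronic energy at B3LYP-D3(BJ)/def2-SVP in the gas phase is 89.2 kcal/mol above the minimum at the reactant end of the path, with C6-C9 at 2.35 Å (bond order 0.32), C6-C5 at 2.62 Å (0.31), C9-O3 at 1.47 Å (0.82). At the transition state, C6-C5 is further along than C9-O3.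

How high is that saddle point? The climb to it comes to an 89.2 kcal/mol barrier in electronic energy above the minimum at the reactant end of the path at B3LYP-D3(BJ)/def2-SVP in the gas phase. Next to it stands a 97.4 kcal/mol barrier in electronic energy above the minimum at the reactant end of the path at ωB97M-V/def2-TZVP//B3LYP-D3(BJ)/def2-SVP in the gas phase. On the height of the saddle, the blind forecast of 52.0 kcal/mol for the barrier in electronic energy above the minimum at the reactant end of the path at B3LYP-D3(BJ)/def2-SVP in the gas phase was 37.2 kcal/mol too low. The blind forecast that the transition state would be late does not hold: judged by how far the bond changes have come, the transition state is central.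

Do the two breaking bonds change one after the other? C6-C5 is half changed at 32% of the stretch of the path in which the bonds change, and C9-O3 is half changed at 59% of that stretch. The sequence of the two: the blind forecast that C6-C5 would change before C9-O3 along the path holds: along the path C9-O3 lags behind C6-C5. As for the shape of the path, the forecast that the path would run in two stages does not hold: along the path the bonds change in one stage.

Where do the atoms stand near the close of the stretch? The three pairs tell it again. At 99% of the stretch of the path in which the bonds change the electronic energy at B3LYP-D3(BJ)/def2-SVP in the gas phase is 45.7 kcal/mol above the minimum at the reactant end of the path, with C6-C9 at 1.59 Å (bond order 0.92), C6-C5 at 3.08 Å (0.00), C9-O3 at 2.15 Å (0.14). At 99% of that stretch the path is not yet at its end: the energy there lies 20.6 kcal/mol above the minimum at the product end of the path. The calculation gives a 25.1 kcal/mol reaction energy in electronic energy between the minima at the two ends of the path at B3LYP-D3(BJ)/def2-SVP in the gas phase.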